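The first partner, `CC[C:3](=O)[N:9]=[O:7]`, carries a nitroso group on an acyl carbon: N9 is doubly bonded to O7 and singly bonded to C3, and C3 in turn bears a carbonyl oxygen and an ethyl group. The second partner, `[NH3:8]`, is ammonia, whose nitrogen N8 holds three hydrogens, one of them H8. The product `CC[C:3](=O)[N:9]([OH:7])[NH2:8]` keeps the propanoyl skeleton. In it N9 is bonded to three neighbours: C3, the amino nitrogen N8 and the hydroxyl oxygen O7. Reading the two sides against each other gives the list of changes. N9-N8 forms. O7-H8 forms. N8-H8 breaks. N9-O7 drops to a single bond. The atoms N9, O7, H8 and N8 are linked in a closed loop by these four bonds, so the transition state holds a ring of four atoms, while C3 stands outside that ring as a neighbour of N9.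

The drawing leaves several things open. Does the hydrogen travel while the two nitrogens join, or do these events come one after the other? Where on the path does the energy maximum lie? How high is it? To follow the bonds a measure is needed, and the bond orders are of Wiberg's kind, in the IAO basis. For the energies, the level is B3LYP-D3(BJ)/def2-SVP in the gas phase and the energies are given in electronic energy, unless something else is named; a barrier is counted from the complex of the two partners.

The place to look on the reactant side is the gap between the two nitrogens, set against the position of H8 between N8 and O7: at 24% of the stretch of the path in which the bonds change the electronic energy at B3LYP-D3(BJ)/def2-SVP in the gas phase is 18.0 kcal/mol above the complex of the two partners, with N9-N8 at 1.94 Å (bond order 0.31), O7-H8 at 2.24 Å (0.01), N8-H8 at 1.02 Å (0.91). The three bonds can be compared there by their lengths and their bond orders.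

The next question concerns sequence: which of the changes reaches its midpoint at which place? For the bond between the nitrogens, N9-N8 reaches half of its change at 49% of the stretch of the path in which the bonds change. For the bond that takes up the hydrogen, O7-H8 reaches half of its change at 80% of that stretch. As for the order of these two, along the path O7-H8 lags behind N9-N8. Set against the ammonia bond that gives up the hydrogen, along the path N9-N8 changes before N8-H8.

Where does the maximum of the energy stand among these events? In the calculation, the transition state comes at 75% of the stretch of the path in which the bonds change. The ring of four atoms at that point costs a barrier of 40.0 kcal/mol in electronic energy above the complex of the two partners at B3LYP-D3(BJ)/def2-SVP in the gas phase. A single-point energy on the same geometry yields a barrier of 41.3 kcal/mol in electronic energy above the complex of the two partners at ωB97M-V/def2-TZVP//B3LYP-D3(BJ)/def2-SVP in the gas phase.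

Does the path show any resting place between the joining of the nitrogens and the transfer of H8? According to the computed profile, the path runs in one stage.

What remains is the product end, where the thing to inspect is the position of H8 relative to O7 and N8, along with the length of the bond joining the two nitrogens: at 99% of the stretch of the path in which the bonds change the electronic energy at B3LYP-D3(BJ)/def2-SVP in the gas phase is 1.5 kcal/mol above the complex of the two partners, with N9-N8 at 1.44 Å (bond order 1.01), O7-H8 at 0.98 Å (0.77), N8-H8 at 1.76 Å (0.09).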